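`[Pd:5]<-1([Br:1])(<-[CH:2](=[CH2:3]1)C#N)(<-[C:6]1N(C)C(C)=C(C)N1C)[c:4]1ccccc1[C@@H]1CCCN1C(=O)c1c(O)cc(O)cc1>>[Pd:5]<-1<-2([C@@H:2](C#N)[CH2:3][c:4]32c([C@@H]2CCCN2C(c2c(O)cc(O)cc2)=O)ccc[cH]31)([Br:1])<-[C:6]1N(C)C(C)=C(N1C)C`

I walk in from the far end. A benzene ring carries two hydroxy groups and an amide carbonyl. That carbonyl sits on a pyrrolidine nitrogen. The pyrrolidine carbon beside that nitrogen bonds to a second benzene ring. The neighbouring ring carbon is C4, and C4 bonds to Pd5. A neural network potential named OrbMol v2 gave both energies and geometries. Now I read the metal. Arrows in the drawing mark atoms through which ligands lend electrons to the metal, and neighbouring carbons with arrows are held side-on as one unit. At the start Pd5 holds a tetramethyl imidazolylidene carbene and bromide. The alkene C2-C3 sits on Pd5 too, with a nitrile on C2. The step is an insertion of an alkene into a bond between palladium and an aryl carbon. Which bonds change? In the drawing C4-C3 forms while Pd5-C3 breaks and Pd5-C4 loosens. The alkene starts near the plane of the other ligands, so no turn from an upright form is in the barrier. This is a single step of the cycle, from a complex taken as formed. On Pd5, C4 lies opposite Br1 at the start and C2 opposite C6 at the end; rearranged forms were left out. Where does the ring end up? At the end the ring that moved is held side-on by Pd5, through C4 and a neighbouring carbon, drawn as two arrows.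

The forecaster saw the structures, the type of step, the method and a remark on the start, but no number. The forecaster pictured a compact four-centre migration of the aryl carbon C4 onto the unsubstituted terminus C3, with the metal keeping the nitrile-bearing carbon C2. The nitrile made the alkene a good acceptor, which polarised C3 toward attack, yet it also strengthened back-donation from the metal and stabilised the start, and the two effects partly offset each other. The forecaster judged that the carbene, a strong donor, weakened the alkene's hold, while the weak influence of bromide left the palladium-aryl bond fairly strong. The neutral complex offered no cationic acceleration, and the ortho amide group added some crowding, though it might twist the ring favourably, and the forecaster settled on a moderate barrier. The forecaster reasoned that trading a carbon-carbon pi bond for a sigma bond, with the nitrile stabilising the alkyl and side-on contact with the ring recovering part of the lost coordination, pointed clearly downhill. From that exothermicity the forecaster expected a fairly typical, slightly early saddle point, with the aryl carbon staying bridged to the metal.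

I turn to the calculation. I take the new bond first. C4-C3 is 2.77 Å in the starting form, 2.00 Å at the top of the barrier and 1.53 Å in the final form. The guess for C4-C3 at the saddle point, 2.05 Å, lay 0.05 Å too long. Now the aryl carbon. Pd5-C4 passes from 2.05 Å in the starting form to 2.13 Å at the top of the barrier. The guess of 2.09 Å for Pd5-C4 at the transition state proved 0.04 Å too short. Then the alkene carbons. Pd5-C3 moves from 2.30 Å in the starting form to 2.26 Å at the top of the barrier and to 2.76 Å in the final form. C2-C3 is 1.36 Å in the starting form, 1.43 Å at the top of the barrier and 1.53 Å in the final form. Pd5-C2 is 2.11 Å at the top of the barrier and 2.07 Å in the final form. The angle C4-Pd5-C2 moves from 109° in the starting form to 89° at the top of the barrier. I finish the metal's other partners. In the starting form Pd5-Br1 is 2.53 Å, at the top of the barrier 2.46 Å, in the final form 2.43 Å. Pd5-C6 is 2.00 Å in the starting form, 2.05 Å at the top of the barrier and 2.07 Å in the final form. OrbMol v2 imitates ωB97M-V/def2-TZVPD; a small network trained at this level on like steps corrected its electronic energies. Now the energies. The scale is gas-phase electronic energy, from the first minimum. I find a climb of 19.8 kcal/mol to the saddle point. A single initial conformer underlies the barrier. For the barrier the forecast came to 16.0 kcal/mol, 3.8 kcal/mol too low. The step ends 7.7 kcal/mol below its start. For end minus start the guess was -13.0 kcal/mol, 5.3 kcal/mol too low.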